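The bonds to make in `CN(C)/[CH:6]=[CH:9]/[CH:5]=[CH2:2].C[N:4]=[O:8]>>CN(C)[C@@H:6]1[CH:9]=[CH:5][CH2:2][N:4](C)[O:8]1` are C2-N4 and C6-O8, and no bond breaks outright as drawn. As drawn, from left to right, this step is a hetero-Diels-Alder reaction of a diene with a heterodienophile. The diene, `[CH2:2]=[CH:5]/[CH:9]=[CH:6]/N(C)C`, is an open chain of four carbons, C2, C5, C9 and C6, with double bonds at C2-C5 and C9-C6. C2 is a methylene end. C6 bears one hydrogen and a dimethylamino group, and that group stands trans to C5 across the C9-C6 double bond. The partner, `C[N:4]=[O:8]`, is a nitroso compound: N4 carries a methyl group and is double bonded to O8, which carries nothing else. The product, `C[N:4]1[CH2:2][CH:5]=[CH:9][C@@H:6](N(C)C)[O:8]1`, is one molecule with a six-membered ring of C2, C5, C9, C6, O8 and N4. The new C2-N4 bond ties the methylene end to nitrogen, and the new C6-O8 bond ties the amine-bearing carbon to oxygen. Three drawn double bonds are gone: C2-C5, C9-C6 and N4-O8 each drops to a single bond. C5-C9 rises to a double bond, the one double bond of the ring. C6 now holds oxygen and the dimethylamino nitrogen on a single carbon, and it is a stereocentre, drawn as one configuration. The class is one in which two molecules become one; a reaction energy here is the product side's energy less the reactant side's, taken between the separate, relaxed molecules of the two sides; a single level serves throughout, B3LYP-D3(BJ)/def2-SVP in the gas phase, for geometries and harmonic frequencies too; each species counts as an ideal gas at 1 atm, 298.15 K. A correction of +19.3 kcal/mol leads from this step's reaction energy of -32.6 kcal/mol in electronic energy to -13.3 kcal/mol in free energy. The entropy term alone comes to +15.8 kcal/mol: the product is one molecule where two moved and turned freely, and that motion is now vibration; zero-point energy and thermal enthalpy make up the other +3.5 kcal/mol of the correction. Whatever the class, over 22,021 computed steps in which two molecules become one, the largest with 28 non-hydrogen atoms, the middle one of the corrections is +18.1 kcal/mol; four in five stay between +16.1 kcal/mol and +19.7 kcal/mol; so a step of no known class is estimated by its electronic reaction energy plus 18.1 kcal/mol, with 2.0 kcal/mol as the margin. The margin is too narrow for some kinds of joining, though, whose correction is only about 15 kcal/mol. The 648 steps counted for this class have their median correction at +18.7 kcal/mol, and four in five of the corrections lie between +17.1 kcal/mol and +19.4 kcal/mol; this step lies inside that range. The finer rule puts the reaction energy in free energy of a further step of the class at its electronic reaction energy plus 18.7 kcal/mol, margin 1.6 kcal/mol (how far that range reaches from its median); what the margin covers is the correction's spread, not the error of a reaction energy. On this step, by the count of molecules alone, -32.6 kcal/mol plus 18.1 kcal/mol gives -14.5 kcal/mol, 1.2 kcal/mol from the computed -13.3 kcal/mol: inside the count's margin of 2.0 kcal/mol. Worked with the class's median, -32.6 kcal/mol plus 18.7 kcal/mol comes to -13.9 kcal/mol, 0.6 kcal/mol from the computed -13.3 kcal/mol, inside the class's margin of 1.6 kcal/mol; on this step the class's rule is the closer of the two.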